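A: Take `CCC[C@H]1C[C@H:1]2[N:6]=[N:5][C@:4]1(C)[N:9]=[N:8]2`. C4 carries a methyl group and is bonded to the ring carbon that bears the propyl group. C1 carries a hydrogen and is bonded to the methylene group.

B: And what links C1 to C4?

A: Three bridges: the carbon pair, N5-N6 and N8-N9.

B: Which bonds change?

A: C4-N5 breaks, and N6-C1 breaks. C4-N9 rises to a double bond, C1-N8 rises to a double bond, and N8-N9 drops to a single bond. N5 and N6 leave as `N#N`. What remains is the six-membered ring of `CCC[C@H]1CC=NN=C1C`.

A: As drawn, from left to right, this step is a retro-Diels-Alder loss of dinitrogen from the bicyclic adduct of an azine and an alkene.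

B: How high is the saddle point, then? And which of its barriers are we quoting: what kind of energy, and from what level?

A: Energies are given in electronic energy at ωB97M-V/def2-TZVP//B3LYP-D3(BJ)/def2-SVP in the gas phase, unless something else is named, and a barrier is counted from the reactant at its lowest located minimum.

B: So what is the starting figure?

A: The calculation arrives at a barrier of 13.1 kcal/mol in electronic energy above the reactant at its lowest located minimum at ωB97M-V/def2-TZVP//B3LYP-D3(BJ)/def2-SVP in the gas phase.

B: What happens with zero-point energy?

A: The saddle point then carries a barrier of 11.2 kcal/mol in electronic energy with zero-point energy above the reactant at its lowest located minimum at ωB97M-V/def2-TZVP//B3LYP-D3(BJ)/def2-SVP in the gas phase.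

B: And enthalpy?

A: Here the step has a barrier of 11.5 kcal/mol in enthalpy above the reactant at its lowest located minimum at ωB97M-V/def2-TZVP//B3LYP-D3(BJ)/def2-SVP in the gas phase.

B: Free energy?

A: The harmonic treatment yields a barrier of 11.0 kcal/mol in free energy (harmonic, 1 atm) above the reactant at its lowest located minimum at ωB97M-V/def2-TZVP//B3LYP-D3(BJ)/def2-SVP in the gas phase.

B: What about the low modes?

A: Treated separately, they give a barrier of 11.0 kcal/mol in free energy (low modes after Grimme, 1 atm) above the reactant at its lowest located minimum at ωB97M-V/def2-TZVP//B3LYP-D3(BJ)/def2-SVP in the gas phase.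

B: What does the standard state refer to?

A: The standard state is the reference pressure or concentration to which the free energy of each species is tied.

B: What comes out on the concentration scale?

A: The harmonic figure becomes a barrier of 11.0 kcal/mol in free energy (harmonic, 1 M) above the reactant at its lowest located minimum at ωB97M-V/def2-TZVP//B3LYP-D3(BJ)/def2-SVP in the gas phase. Its partner with the separate low modes is a barrier of 11.0 kcal/mol in free energy (low modes after Grimme, 1 M) above the reactant at its lowest located minimum at ωB97M-V/def2-TZVP//B3LYP-D3(BJ)/def2-SVP in the gas phase.

B: Now keep the geometries and vary the level. What comes out?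

A: The barrier in electronic energy above the reactant at its lowest located minimum in the gas phase, always with the saddle point and the minima on both sides as optimised at B3LYP-D3(BJ)/def2-SVP, comes to 10.0 kcal/mol at B3LYP-D3(BJ)/def2-SVP, 9.9 kcal/mol at B3LYP/6-31G(d), 14.5 kcal/mol at ωB97X-D/def2-SVP, 13.5 kcal/mol at ωB97X-D/def2-TZVP and 13.1 kcal/mol at ωB97M-V/def2-TZVP.

B: How does each one stand against the level of the geometry itself?

A: Going from B3LYP-D3(BJ)/def2-SVP to B3LYP/6-31G(d)//B3LYP-D3(BJ)/def2-SVP, in electronic energy in the gas phase, moves the barrier, counted from the reactant at its lowest located minimum, by 0.2 kcal/mol, which counts as about the same. Going from B3LYP-D3(BJ)/def2-SVP to ωB97X-D/def2-SVP//B3LYP-D3(BJ)/def2-SVP, in electronic energy in the gas phase, raises the barrier, counted from the reactant at its lowest located minimum, by 4.4 kcal/mol. Going from B3LYP-D3(BJ)/def2-SVP to ωB97X-D/def2-TZVP//B3LYP-D3(BJ)/def2-SVP, in electronic energy in the gas phase, raises the barrier, counted from the reactant at its lowest located minimum, by 3.4 kcal/mol.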